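On seeing the structures, the forecaster thought of the ring. I write the step down: `C[C@H:8]1[CH:6]=[C:1](c2ccccc2)[CH2:4][O:3][C:2]1=O>>C/[CH:8]=[CH:6]\[C:1](c1ccccc1)=[CH2:4].O=[C:2]=[O:3]`. The step drawn here, read from left to right, is a retro-hetero-Diels-Alder loss of carbon dioxide from a 3,6-dihydro-2-pyranone to a diene.

I read the drawing before I reason about anything. The ring has six atoms: C2, O3, C4, C1, C6 and C8. C2 is the carbonyl carbon. O3 is the ring oxygen. C4 is a methylene joined to O3 and C1. C1 carries the phenyl group and is double-bonded to C6. C8 carries the methyl group and joins C6 to C2. Two bonds break: C8-C2 and C4-O3. No new bond forms. C8-C6 rises to a double bond. C1-C4 rises to a double bond. C6-C1 drops to a single bond. O3-C2 rises to a double bond. The fragments that leave the ring are the diene `C=C(/C=C\C)c1ccccc1` and carbon dioxide, `O=C=O`. I commit to that reading and move on.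

I take the forecaster's reasoning next. The forecaster reasoned that the two breaking bonds would be unequal. It expected C4-O3 to stretch furthest, since its cleavage would put electron density on an oxygen already attached to a carbonyl. It thought that C8-C2 would lag. The forecaster judged that the methyl on C8 and the phenyl on C1 would lower the barrier. The forecaster argued that the carbonyl would have to reorganise, which would call for thermal input. It reasoned that the conjugated diene and the stable carbon dioxide would leave the two ends close in energy. The forecaster concluded that the transition state should sit midway along the path. Both breaking bonds should be stretched there and still incomplete. The forecaster concluded with one barrier and one length for each breaking bond.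

I turn to the calculation and take the lengths before any energy. The carbon-carbon bond begins as C8-C2 measuring 1.52 Å at the reactant end of the path. The optimised saddle point has C8-C2 measuring 1.81 Å at the transition state. The forecast of 2.15 Å for C8-C2 came out 0.34 Å too long.

Now the carbon-oxygen bond. The structure begins with C4-O3 measuring 1.42 Å at the reactant end of the path. The saddle point has C4-O3 measuring 2.16 Å at the transition state. The forecast of 2.30 Å for C4-O3 came out 0.14 Å too long, which counts as a hit.

Is this structure a true saddle point? The calculation has a single imaginary frequency of 588i cm-1. I want to know which bond carries the motion. Of the stretching of the two breaking bonds in the imaginary mode, C8-C2 makes up 66%.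

Lengths alone do not tell me how far each bond has travelled. I need bond orders, and I fix their meaning now. Bond orders are Wiberg bond orders in the IAO basis and charges are IAO charges, at B3LYP-D3(BJ)/def2-SVP. I start with the two bonds that break. The bond order of C8-C2 at the transition state, 0.57, is larger than that of C4-O3, 0.29. Around the ring the structure has C8-C6 with a bond order of 1.29 at the transition state, C1-C4 with a bond order of 1.44 and O3-C2 with a bond order of 1.53. The remaining bond shows C6-C1 with a bond order of 1.38.

How far has each breaking bond come? C8-C2 has covered 39% of the way to its product bond order. For the carbon-oxygen bond, C4-O3 has covered 69% of the way to its product bond order. On average the two breaking bonds stand at 54% of their change in bond order. The blind forecast that the transition state would be central holds: this is a central transition state. At the transition state, C8-C2 is less advanced than C4-O3. Along the path C4-O3 changes before C8-C2. The path runs in one stage.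

I check the charges at two of the carbons that lose a partner. The methylene end has a charge of -0.04 e on C4 at the reactant end of the path, and next a charge of -0.09 e on C4 at the transition state. The carbonyl carbon has a charge of 0.51 e on C2 at the reactant end of the path, and next a charge of 0.53 e on C2 at the transition state.

Only the energy remains. I settle its ground: barriers are counted from the minimum at the reactant end of the path; unless something else is named they are given in electronic energy, in the gas phase, at ωB97X-D/def2-SVP//B3LYP-D3(BJ)/def2-SVP. The whole step comes with a reaction energy in electronic energy between the minima at the two ends of the path at ωB97X-D/def2-SVP//B3LYP-D3(BJ)/def2-SVP in the gas phase that comes to 2.6 kcal/mol.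

Does the medium matter for the climb? Going from the gas phase to a conductor-like polarizable continuum model of toluene at B3LYP-D3(BJ)/def2-SVP, in electronic energy, moves the barrier, counted from the reactant at its lowest located minimum, by 0.7 kcal/mol, which counts as about the same. Going from the gas phase to a conductor-like polarizable continuum model of acetonitrile at B3LYP-D3(BJ)/def2-SVP, in electronic energy, lowers the barrier, counted from the reactant at its lowest located minimum, by 1.5 kcal/mol.

The height of the climb is the last thing I ask about. Keeping the structures of the saddle point and of the minima on both sides as B3LYP-D3(BJ)/def2-SVP gave them, the barrier in electronic energy above the minimum at the reactant end of the path in the gas phase is 45.7 kcal/mol at B3LYP-D3(BJ)/def2-SVP, 51.8 kcal/mol at M06-2X/6-311+G(d,p), 52.9 kcal/mol at M06-2X/def2-TZVP, 51.1 kcal/mol at PBE0-D3(BJ)/def2-SVP and 53.4 kcal/mol at ωB97X-D/def2-SVP. The blind forecast of 38.0 kcal/mol for the barrier in electronic energy above the minimum at the reactant end of the path at ωB97X-D/def2-SVP//B3LYP-D3(BJ)/def2-SVP in the gas phase came out 15.4 kcal/mol too low. On the same geometries the more reliable ωB97M-V/def2-TZVP gives this step a barrier of 51.6 kcal/mol and a reaction energy of -0.8 kcal/mol. In electronic energy the step then lies too near zero to be called uphill or downhill.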